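`CC(=O)[N-:7]/[N+:1](C)=[N:6]/C(F)(F)F.C[CH:8]=[CH2:5]`

Which bonds have to be made and broken among N7, N1, N6, C8 and C5 in `CC(=O)[N-:7]/[N+:1](C)=[N:6]/C(F)(F)F.C[CH:8]=[CH2:5]>>CC(=O)[N:7]1[N:1](C)[N:6](C(F)(F)F)[C@@H:8](C)[CH2:5]1`?

The step drawn here, read from left to right, is a 1,3-dipolar cycloaddition of an azimine to an alkene.

Two bonds form, N6-C8 and N7-C5, and neither exists in the reactants. None of the drawn bonds breaks outright. N6-N1 drops to a single bond and C8-C5 drops to a single bond, and each of these atom pairs stays joined in the product. A third bond among the reacting atoms, N7-N1, is drawn single on both sides of the arrow.

What does the azimine `CC(=O)[N-:7]/[N+:1](C)=[N:6]/C(F)(F)F` bring to the reacting atoms? It is an open chain of three nitrogen atoms, running N7, N1, N6. N7 is the end with the formal negative charge, and it bears an acetyl group, whose carbonyl carbon is bonded directly to N7. N1 is the central atom, with the formal positive charge and a methyl group. N6 is the other end, joined to N1 by the drawn double bond, and it bears a trifluoromethyl group, with its three fluorine atoms on the carbon next to N6.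

What does the alkene `[CH2:5]=[CH:8]C` bring? It has three carbon atoms and one double bond, C8-C5. C8 bears a methyl group and one hydrogen. C5 is a methylene end with two hydrogens. The two alkene carbons therefore differ as drawn.

Which end of the azimine meets which end of the alkene? N6, with its trifluoromethyl group, bonds to C8, the carbon with the methyl group. N7, with its acetyl group, bonds to C5, the methylene end.

What comes out? The product `CC(=O)[N:7]1[CH2:5][C@H:8](C)[N:6](C(F)(F)F)[N:1]1C` is a neutral molecule with a saturated ring of five atoms, running N7, N1, N6, C8, C5 and closing through the new N7-C5 bond. Three nitrogen atoms stand in a row in that ring. N7 keeps its acetyl group, N1 its methyl group and N6 its trifluoromethyl group. C8 keeps its methyl group and is a stereocentre as drawn, and C5 remains a methylene group.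

What shape does the saddle point have? There the reacting atoms form a ring of five atoms, and the shape is endo.

A bond's progress is the share made of its change in Wiberg bond order from end to end of the path; the energies, electronic, in the gas phase, at B3LYP-D3(BJ)/def2-SVP, count from the complex of the two partners. The step has a barrier of 14.1 kcal/mol and a reaction energy of -45.3 kcal/mol. The saddle point has N6-C8 at 2.30 Å (bond order 0.29) and N7-C5 at 2.14 Å (bond order 0.35).

At the saddle point the two forming bonds have come 33% of their way on the mean; its class, 202 steps computed alike, has a median of 39%, with eight of ten from 34% to 42%: this step lies at the lower edge of that span, within a point of its end. Cut in two at their median reaction energy, -29.3 kcal/mol, these steps part so: the more downhill half has its saddle points at a median of 37%, the other half at 39%: in this class the bonds have come less far at the saddle points of the more downhill steps; this step is of the more downhill half. Three classes computed alike, in the order of their median reaction energies, each with that median and with the median of how far the bonds have come at its saddle points: a 1,3-dipolar cycloaddition of a nitrile ylide to an imine, 31 steps: -57.1 kcal/mol, 26%; this step's class, 202 steps: -29.3 kcal/mol, 39%; a 1,3-shift of a silyl group from carbon to oxygen, 136 steps: -7.9 kcal/mol, 54%. On a next step of this step's class allow for 5 points to either side of the class's median: eight of ten or more of its steps lie within that; less far the more downhill that next step is.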